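Which groups sit on or next to the reacting atoms? The reaction as drawn is `COC(=O)[C@]1(OC(C)=O)C[C@@H:3]2[N:7]=[N:9][C@@:6]1(C)[N:8]=[N:2]2>>COC(=O)[C@]1(OC(C)=O)C[CH:3]=[N:7][N:9]=[C:6]1C.[N:2]#[N:8]`. As drawn, from left to right, this step is a retro-Diels-Alder loss of dinitrogen from the bridged adduct of an azine and an alkene or allene.

How is the reactant built? C3 and C6 are its two bridgeheads, joined by three bridges of two atoms each. N7 and N9 form one bridge, doubly bonded to each other. N8 and N2 form a second, also doubly bonded. Two carbons form the third. Any two bridges close a six-membered ring.

What does each bridgehead carry? C3 bears one hydrogen and is bonded to the methylene carbon of the carbon bridge. C6 bears a methyl group and is bonded to the other carbon of that bridge. This neighbour of C6 is quaternary and carries an acetoxy group and a methyl ester group.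

Which bonds are lost? C6-N8 breaks and N2-C3 breaks, and these are the two links between the N8-N2 bridge and the bridgeheads. N8 and N2 make up the dinitrogen molecule, where N8-N2, drawn double in the reactant, is a triple bond.

What is new in the other product? It is a single six-membered ring. C3-N7 rises to a double bond, C6-N9 rises to a double bond, and N7-N9 drops to a single bond. C3 now has three neighbours: its hydrogen, the methylene carbon and N7. C6 also has three: its methyl group, the quaternary carbon and N9.

One level throughout, B3LYP-D3(BJ)/def2-SVP, gas phase, geometries and harmonic frequencies included; in this class one molecule passes through the saddle point; each barrier is taken from the reactant at its lowest located minimum.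

At absolute zero the vibrations still hold energy, the zero-point energy; its change up to the saddle point corrects the electronic barrier.

On this step a correction of -1.8 kcal/mol links the electronic barrier, 8.5 kcal/mol, to the barrier with zero-point energy, 6.7 kcal/mol.

In the 562 steps counted for this class the median correction is -1.9 kcal/mol, four in five from -2.0 kcal/mol to -1.7 kcal/mol; this step's correction lies inside that range.

The electronic barrier of a further step, lowered by 1.9 kcal/mol, estimates the barrier with zero-point energy; the margin, 0.2 kcal/mol, was enough for at least four in five counted steps.

Tried on this step: 8.5 kcal/mol with 1.9 kcal/mol taken off comes to 6.6 kcal/mol; the calculation gives 6.7 kcal/mol: 0.1 kcal/mol off, inside the margin.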